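Student: How high is the barrier for `Br[C:5]([CH:9]=[CH2:6])=[CH2:3].CCC[CH:1]=[O:4]>>CCC[C@@H:1]1[CH2:6][CH:9]=[C:5](Br)[CH2:3][O:4]1`, and what does its transition state look like?

Tutor: The forecaster's first thought on seeing these structures was that the aldehyde would be a poor dienophile. It reasoned that the carbon-oxygen double bond was strong, and it reasoned that no acid was present to polarize that bond. The forecaster expected the cost of bringing two molecules together to come on top of the electronic barrier. Then came the question of which ends would pair. The forecaster judged C1 to be the electrophilic end of the carbonyl group, and it expected C1 to pair with C6. It reasoned that C6 would be the more nucleophilic end of the diene, since C6 stood remote from the bromine, but this premise is probably mistaken, as π donation from the bromine should make C3 the more nucleophilic end. The forecaster expected C6-C1 to be the shorter of the new bonds at the saddle point, and it expected C3-O4 to stay the longer one. Both new bonds should still be unfinished at that point and the diene only partly flattened, so the transition state should sit central along the path.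

Now let us go through the step together, and begin with what the drawing alone can tell you. The step drawn here, read from left to right, is a hetero-Diels-Alder reaction of a diene with a heterodienophile. Partner A is `[CH2:6]=[CH:9][C:5](=[CH2:3])Br`, which bears C3, C5, C6 and C9, and partner B is `CCC[CH:1]=[O:4]`, which bears C1 and O4. Two bonds form, C6-C1 and C3-O4, and they close a six-membered ring. C9-C5 rises to a double bond, while C6-C9, C5-C3 and C1-O4 each drop to a single bond. The bromine stays on C5 and the propyl chain stays on C1. That is all the drawing offers, so we turn to the calculation. The path has a single stage. The transition state here is the endo one, and its reacting atoms form a ring of six atoms.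

Start with the distances, the easiest thing to picture. For the new carbon-carbon bond, the calculation gives a C6-C1 distance of 1.53 Å at the product end of the path and a C6-C1 distance of 2.06 Å at the transition state. The forecast of 2.02 Å for C6-C1 is 0.04 Å shorter than the calculated value and counts as a hit. Next comes the bond to oxygen, with a C3-O4 distance of 1.41 Å at the product end of the path and a C3-O4 distance of 2.00 Å at the transition state. The forecast of 2.40 Å for C3-O4 is 0.40 Å longer than the calculated value. The guess that C6-C1 would be the shorter of the new bonds at the transition state does not hold. The saddle point itself carries a single imaginary frequency of 558i cm-1. C6-C1 makes up 58% of the stretching of the two forming bonds in the imaginary mode, and C3-O4 makes up 42% of the stretching of the two forming bonds in the imaginary mode.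

How far have the bonds come by then? To answer that we need a convention: charges are IAO charges and bond orders are Wiberg bond orders in the IAO basis, at B3LYP-D3(BJ)/def2-SVP. The forming bonds show a bond order of 0.46 for C6-C1 at the transition state and a bond order of 0.38 for C3-O4. Within the diene the structure has a bond order of 1.40 for C9-C5, a bond order of 1.41 for C6-C9 and a bond order of 1.45 for C5-C3. Between the carbonyl carbon and its oxygen stands a bond order of 1.43 for C1-O4. C6-C1 has made 46% of its change in bond order, and C3-O4 has made 39% of its change in bond order. On average the two forming bonds stand at 43% of their change in bond order. The pair of forming bonds has a synchronicity of 0.92 at the transition state. The blind forecast that the transition state would be central holds: the transition state is central.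

Charge moves between the molecules as well. Partner A has given up 0.15 e of charge at the transition state, and partner B has taken up 0.15 e of charge at the transition state.

That leaves the energies, the heart of your question. For these, unless something else is named, an energy here is a free energy (low modes after Grimme, 1 atm) at ωB97X-D/def2-SVP on geometries from B3LYP-D3(BJ)/def2-SVP in the gas phase and a barrier is counted from the separated molecules. Across the whole step the calculation finds a -13.5 kcal/mol reaction energy at ωB97X-D/def2-SVP//B3LYP-D3(BJ)/def2-SVP in the gas phase, in free energy (low modes after Grimme, 1 atm), between the separate, relaxed molecules of the two sides. Now split the climb between distortion and interaction. The 26.5 kcal/mol of electronic energy to distort partner A, the 14.9 kcal/mol of electronic energy to distort partner B and the electronic interaction energy of -19.0 kcal/mol between them add up to the barrier of 22.4 kcal/mol in electronic energy above the separated molecules at B3LYP-D3(BJ)/def2-SVP in the gas phase. Compare the two partners directly: the electronic distortion energy of partner A at B3LYP-D3(BJ)/def2-SVP in the gas phase, 26.5 kcal/mol, is larger than that of partner B, 14.9 kcal/mol.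

You may also ask what a continuum medium does to the climb. At B3LYP-D3(BJ)/def2-SVP, in electronic energy, a conductor-like polarizable continuum model of acetonitrile in place of the gas phase raises the barrier, counted from the separated molecules, by 1.6 kcal/mol. At B3LYP-D3(BJ)/def2-SVP, in electronic energy, the SMD (solvation model based on density) continuum model of toluene in place of the gas phase moves the barrier, counted from the separated molecules, by 0.4 kcal/mol: the two values count as about the same.

Last comes the free-energy climb, the number you asked for at the start. Keeping the structures of the saddle point and of the minima on both sides as B3LYP-D3(BJ)/def2-SVP gave them, the barrier in free energy (low modes after Grimme, 1 atm) above the separated molecules in the gas phase is 38.5 kcal/mol at B3LYP-D3(BJ)/def2-SVP, 41.7 kcal/mol at B3LYP-D3(BJ)/def2-TZVP, 43.6 kcal/mol at M06-2X/def2-TZVP, 44.4 kcal/mol at ωB97X-D/def2-TZVP and 41.7 kcal/mol at ωB97X-D/def2-SVP. The blind forecast of 33.0 kcal/mol for the barrier in free energy (low modes after Grimme, 1 atm) above the separated molecules at ωB97X-D/def2-SVP//B3LYP-D3(BJ)/def2-SVP in the gas phase lies 8.7 kcal/mol under the calculated value.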